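The question is how high the barrier of the step `[H]/[N:8]=[CH:2]/[CH2:5][CH2:3][C:6](=O)O>>O=[C:6](O)[NH:8][CH2:2][CH:5]=[CH2:3]` stands and what its transition state looks like.

The forecaster could see the structures, the bonds that change, the level and the medium; it could see no number of the calculation. In the reactant N8 is doubly bonded to C2, C2 is joined to C5, and H5 is bonded to C5. The chain runs on from C5 through C3 to C6, the carbon of the carboxyl group. Two bonds form, C2-H5 and N8-C6, and two break, C5-H5 and C6-C3. C5-C3 rises to a double bond and C2-N8 drops to a single bond. The hydrogen goes from C5 to C2 and the carboxyl group goes from C3 to N8. The reacting atoms H5, C5, C3, C6, N8 and C2 form a ring of six atoms at the transition state.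

The forecaster reasoned that six electrons would cycle through this ring, so the step should be orbitally allowed. It reasoned that a hydrogen and a heavy carboxyl carbon would have to migrate at once. The forecaster judged that such a double migration should be geometrically constrained, and that this demand should fix the height of the barrier. The forecaster expected the hydrogen to stand roughly midway between C5 and C2. It reasoned that C6-C3 would have to stretch further before N8 could bond to C6. The forecaster pictured a partial bond there that would be stretched but still unbroken. The forecaster concluded that the transition state should be central.

The first item is the barrier. Barriers are counted from the minimum at the reactant end of the path; unless something else is named they are given in electronic energy, in the gas phase, at ωB97M-V/def2-TZVP//B3LYP-D3(BJ)/def2-SVP. In the calculation, the barrier in electronic energy above the minimum at the reactant end of the path in the gas phase, always with the saddle point and the minima on both sides as optimised at B3LYP-D3(BJ)/def2-SVP, comes to 84.6 kcal/mol at B3LYP-D3(BJ)/def2-SVP, 84.8 kcal/mol at M06-2X/def2-TZVP and 84.8 kcal/mol at ωB97M-V/def2-TZVP. The blind forecast of 47.0 kcal/mol for the barrier in electronic energy above the minimum at the reactant end of the path at ωB97M-V/def2-TZVP//B3LYP-D3(BJ)/def2-SVP in the gas phase came out 37.8 kcal/mol too low. The step as a whole has a -1.0 kcal/mol reaction energy in electronic energy between the minima at the two ends of the path at ωB97M-V/def2-TZVP//B3LYP-D3(BJ)/def2-SVP in the gas phase.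

The next item is the migrating hydrogen. The computed path shows a C5-H5 distance of 1.10 Å at the reactant end of the path and a C5-H5 distance of 1.54 Å at the transition state. The forecast of 1.38 Å for C5-H5 came out 0.16 Å too short. On the accepting carbon the path has a C2-H5 distance of 1.23 Å and a C2-H5 distance of 1.10 Å at the product end of the path.

The carboxyl carbon comes next, and the optimised structures have a C6-C3 distance of 1.51 Å at the reactant end of the path and a C6-C3 distance of 1.72 Å at the transition state. The forecast of 2.05 Å for C6-C3 came out 0.33 Å too long. Its new partner N8 shows an N8-C6 distance of 1.61 Å and an N8-C6 distance of 1.36 Å at the product end of the path.

Bond orders and charges complete the look of the saddle point. By bond order is meant the Wiberg bond order in the IAO basis, by charge the IAO charge, at B3LYP-D3(BJ)/def2-SVP. The two bonds of changing order stand with a C5-C3 bond order of 1.23 at the transition state and a C2-N8 bond order of 1.22. The atom that gives up the hydrogen pairs C5 with a charge of -0.25 e at the reactant end of the path with C5 with a charge of -0.04 e at the transition state.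

How far has each bond come? C5-H5 has made 71% of its change in bond order, and C6-C3 has made 30% of its change in bond order. C2-H5 has made 62% of its change in bond order, and N8-C6 has made 62% of its change in bond order. On average the four forming and breaking bonds stand at 56% of their change in bond order, and the structure has a synchronicity of 0.84 at the transition state. Along the path the bonds change in one stage. The blind forecast that the transition state would be central holds: the transition state is central.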